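As drawn in `O=C1CC[N+:6](=[CH2:4])[N-:1]1.CCOC(=O)C[C:3]#[CH:2]>>CCOC(=O)C[C:3]1=[CH:2][N:1]2C(=O)CC[N:6]2[CH2:4]1`, a ring carbonyl group sits next to N1, and the methylene end C4 is attached to N6, which carries the formal positive charge. In the second reactant, C2 is the terminal alkyne carbon and C3 carries a methylene linker to the ester group. Two bonds form, C4-C3 and N1-C2. C4-N6 drops to a single bond, and C3-C2 goes from a triple bond to a double bond.

As drawn, from left to right, this step is a 1,3-dipolar cycloaddition of an azomethine imine to an alkyne.

The forecaster reasoned that the methylene linker would keep the ester group out of conjugation. The forecaster judged that the alkyne would be essentially unactivated. The forecaster reasoned that the ring carbonyl would temper the nucleophilicity of N1. The forecaster assumed that the ring would hold the dipole in a reactive geometry. On the reaction energy, the forecaster reasoned that trading the triple bond and the carbon-nitrogen double bond for two new sigma bonds would release energy.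

For the numbers that answer these questions, energies are given in electronic energy at ωB97M-V/def2-TZVP//B3LYP-D3(BJ)/def2-SVP in the gas phase and a barrier is counted from the separated molecules, unless something else is named. The calculation places the saddle point at a barrier of 7.4 kcal/mol in electronic energy above the separated molecules at ωB97M-V/def2-TZVP//B3LYP-D3(BJ)/def2-SVP in the gas phase. For the height of this saddle point, the blind forecast of 19.0 kcal/mol for the barrier in electronic energy above the separated molecules at ωB97M-V/def2-TZVP//B3LYP-D3(BJ)/def2-SVP in the gas phase was 11.6 kcal/mol too high.

The first correction brings a barrier of 8.9 kcal/mol in electronic energy with zero-point energy above the separated molecules at ωB97M-V/def2-TZVP//B3LYP-D3(BJ)/def2-SVP in the gas phase. Enthalpy comes next, with a barrier of 8.3 kcal/mol in enthalpy above the separated molecules at ωB97M-V/def2-TZVP//B3LYP-D3(BJ)/def2-SVP in the gas phase. The free energy of activation is the free energy of the transition state minus that of the starting point of the count. The harmonic treatment yields a barrier of 22.4 kcal/mol in free energy (harmonic, 1 atm) above the separated molecules at ωB97M-V/def2-TZVP//B3LYP-D3(BJ)/def2-SVP in the gas phase. Treating the low modes after Grimme leads to a barrier of 22.9 kcal/mol in free energy (low modes after Grimme, 1 atm) above the separated molecules at ωB97M-V/def2-TZVP//B3LYP-D3(BJ)/def2-SVP in the gas phase. The choice of standard state then leads to a barrier of 21.0 kcal/mol in free energy (low modes after Grimme, 1 M) above the separated molecules at ωB97M-V/def2-TZVP//B3LYP-D3(BJ)/def2-SVP in the gas phase.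

The count can also begin elsewhere. The complex at the reactant end of the path is a starting point of its own, with a barrier of 17.0 kcal/mol in electronic energy above the complex of the two partners at ωB97M-V/def2-TZVP//B3LYP-D3(BJ)/def2-SVP in the gas phase. In free energy, this minimum carries a barrier of 19.1 kcal/mol in free energy (low modes after Grimme, 1 atm) above the complex of the two partners at ωB97M-V/def2-TZVP//B3LYP-D3(BJ)/def2-SVP in the gas phase. At the geometry level, counted from the complex of the two partners the barrier in electronic energy at B3LYP-D3(BJ)/def2-SVP in the gas phase is 11.8 kcal/mol higher than counted from the separated molecules. One caution: in a basis of this size each partner borrows the other's basis functions once the two are close, which lowers the complex and the transition state by a few kcal/mol against the separated molecules (basis-set superposition).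

The path ends with a -51.0 kcal/mol reaction energy in electronic energy between the minima at the two ends of the path at ωB97M-V/def2-TZVP//B3LYP-D3(BJ)/def2-SVP in the gas phase. The same two minima show a -51.3 kcal/mol reaction energy in electronic energy between the minima at the two ends of the path at B3LYP-D3(BJ)/def2-SVP in the gas phase. The free molecules show a -60.6 kcal/mol reaction energy in electronic energy between the separate, relaxed molecules of the two sides at ωB97M-V/def2-TZVP//B3LYP-D3(BJ)/def2-SVP in the gas phase. The blind forecast of -53.0 kcal/mol for the reaction energy in electronic energy between the separate, relaxed molecules of the two sides at ωB97M-V/def2-TZVP//B3LYP-D3(BJ)/def2-SVP in the gas phase was 7.6 kcal/mol too high.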